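`[CoH:4]<-1(<-[C-]#[O+])(<-[CH:6](=[CH2:3]1)Cn1c2cccnc2n(c1=O)-c1cc2c(OCOC2)cc1)(<-[C-:5]#[O+])<-[C-:1]#[O+]`

Beside Co4 I see carbonyl groups, the hydrogen H4 and the alkene C6-C3. Here is the step: `[CoH:4]<-1(<-[C-]#[O+])(<-[CH:6](=[CH2:3]1)Cn1c2cccnc2n(c1=O)-c1cc2c(OCOC2)cc1)(<-[C-:5]#[O+])<-[C-:1]#[O+]>>[Co:4](<-[C-:5]#[O+])(<-[C-]#[O+])(<-[C-:1]#[O+])[C@H:6]([CH3:3])Cn1c(n(-c2cc3c(cc2)OCOC3)c2ncccc12)=O`. An arrow marks a ligand atom that lends electrons to the metal, and neighbouring carbons with arrows are held side-on as one unit. At the start Co4 bears three carbon monoxide ligands. C1 and C5 are carbonyl carbons, and another carbonyl carries no label. C3 is the bare methylene end of the alkene. C6 carries a methylene that leads to a fused imidazopyridinone, and that ring system bears a benzodioxine group. In the end drawing C6 sits on Co4 as an alkyl carbon, and C3 is a methyl group holding the former H4. I keep my eyes on H4, C3 and Co4. The step is a hydride shift from cobalt to the end carbon of a bound alkene. C3-H4 forms while Co4-H4 and Co4-C3 turn into an agostic contact. Both energies and geometries were obtained with OrbMol v2, which is a neural network potential; OrbMol v2 imitates ωB97M-V/def2-TZVPD, and a small network trained at that level on similar steps corrected energies and geometries alike. Now I ask what the drawing leaves open. Is the alkene ready for H4? At the start the alkene is already lined up with the bond from Co4 to H4. Which ligand shares an axis with H4? At the start C1 stands opposite H4 on Co4, and at the end it still stands opposite H4. Does anything still tie H4 to the metal once it has moved? At the end H4 and C3 are held by Co4 in an agostic contact, which the drawing does not show. Which spin state do I work in? All three points were treated with paired spins, as a singlet. How far did the search go? One arrangement of the ligands was computed. No other reactive group of the molecule was tried. This is one step of the cycle, from a complex taken as already formed. Now I take the lengths, starting with the atoms in motion. C3-H4 is 1.63 Å in the transition state and 1.20 Å after the step. At the saddle point Co4-H4 comes to 1.49 Å; it is 1.48 Å before the step and 1.66 Å after the step. Co4-C3 stands at 2.11 Å in the transition structure, against 2.19 Å before the step and 2.15 Å after the step. The alkene carbons come next. Before the step C6-C3 is 1.36 Å, at the transition state 1.40 Å, after the step 1.48 Å. Co4-C6 is 2.08 Å at the transition state and 1.97 Å after the step. The carbonyl carbons finish the picture. Co4-C5 is 1.78 Å before the step, 1.81 Å at the transition state and 1.85 Å after the step. Co4-C1 is 1.79 Å at the saddle, against 1.80 Å before the step and 1.75 Å after the step. Last, I turn to the energies. Barriers are counted from the starting minimum, in gas-phase electronic energy. The step crosses a barrier that comes to 2.0 kcal/mol. The barrier is that of a single starting conformer. The step ends 2.6 kcal/mol below its start. One barrier of the step, forward or back, is near the method's error. The electronic energies contain no zero-point energy, and a hydrogen moves in this step. The calculation did not choose which carbon ends on cobalt; the drawing set it.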